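How high is the barrier here? Time to read the drawing first. `c1(OC)cc2c(n[c:9]([N:6](C)[C@@H:7]3[CH2:4][CH2:1][CH2:2][CH2:5][C@H:3]3[N:8](C)C(c3ccco3)=O)nc2N)cc1OC` The ring of carbons runs C7-C4-C1-C2-C5-C3 and closes through the C7-C3 bond, and that whole ring is the moving part. On C7 hangs N6, which carries a methyl and joins C9 of the aminoquinazoline. On C3 hangs N8, which carries a methyl and the furoyl amide. No bond forms or breaks: this is a cyclohexane ring moving out of its chair. N6 on C7 is equatorial and N8 on C3 is equatorial in the starting chair. A neural network potential named OrbMol v2 supplied both energies and geometries.

The forecaster, with only the drawing and the motion in hand, took the starting chair as already the favourable arrangement and charged the ring the usual price of the bare carbocycle: eclipsing along the ring at a crest, then a twist-boat that kept part of that strain. The substituents, it reasoned, changed this only a little. The nitrogen groups sat gauche and crowded in the chair, and opening the angle around the C7-C3 bond in a twist-boat promised to ease that repulsion and trim the end energy. Against this, it judged that the gas-phase chair probably enjoyed an attractive contact between the flat quinazoline and the furoyl amide, which moving the groups apart would lose. The forecaster let these effects mostly cancel, leaving the twist-boat a little better off than in the bare ring. The crest it held near the parent value, perhaps a touch above, with heavy groups dragged past the hydrogens on C4 and C5. It committed to a barrier and an end state just about those of the bare ring.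

Now the calculation. From the chair the ring goes over to a twist-boat. The ring's puckering amplitude goes from 0.57 Å in the chair to 0.61 Å at the top of the barrier and to 0.81 Å in the twist-boat. The group joined through N6-C7 turns as well. Gas-phase electronic energy is meant, measured from the starting form. The calculation returns a barrier of 12.1 kcal/mol. The barrier belongs to a single initial conformer. The guess for the barrier, 11.0 kcal/mol, ended up 1.1 kcal/mol too low. The potential stands in for ωB97M-V in def2-TZVPD. The end lies 6.5 kcal/mol above the start, and the twist-boat holds the ring behind a return barrier of 5.6 kcal/mol. The guess for end minus start, 5.0 kcal/mol, lay 1.5 kcal/mol too low. This is the first leg of a ring inversion; the way on to the other chair was not computed.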